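In `Cc1ccc([N:5]([C:1](C)=[O:7])[SiH3:2])cc1>>Cc1ccc(/[N:5]=[C:1](\C)[O:7][SiH3:2])cc1` the bond to be made is Si2-O7 and the bond to be broken is Si2-N5. As drawn, from left to right, this step is a 1,3-shift of a silyl group from nitrogen to oxygen. The reactant is a tertiary amide in which N5 bears three groups: the silyl group, the carbonyl carbon C1 and a para-methylphenyl ring. C1 carries a methyl group and is drawn with a double bond to O7, which bears nothing else. Si2 carries three hydrogens besides its bond to N5. N5 and O7 are both bonded to C1, and O7 stands two bonds from N5 through that carbon. The product is a silyl imidate. In it the new Si2-O7 bond gives O7 two single bonds, one to Si2 and one to C1. C1-O7 drops to a single bond. N5-C1 rises to a double bond, and N5 now bears C1 and the ring alone. Counted from the reactant at its lowest located minimum: electronic energies, gas phase, geometries from B3LYP-D3(BJ)/def2-SVP throughout. This step's barrier reads 12.5 kcal/mol at B3LYP-D3(BJ)/def2-SVP and 11.9 kcal/mol at B3LYP-D3(BJ)/def2-TZVP, a move by -0.6 kcal/mol. That move has a median of -0.5 kcal/mol in its class (185 steps computed alike) and runs from -0.9 kcal/mol to -0.2 kcal/mol in eight of ten: this step lies inside that span. For a next step computed alike expect the barrier at B3LYP-D3(BJ)/def2-TZVP within 0.4 kcal/mol of its barrier at B3LYP-D3(BJ)/def2-SVP plus the class's median: of the steps counted, eight of ten or more bear that out. Taken as it is, this step's barrier at B3LYP-D3(BJ)/def2-SVP misses the one at B3LYP-D3(BJ)/def2-TZVP by 0.6 kcal/mol; the sum with the median, 12.0 kcal/mol, is 0.1 kcal/mol off, within the allowance. The 185 steps counted include this step.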